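`CC(=O)OC[C:6]1=[CH:3][C@H:1](C)[S:2](=O)(=O)[CH2:4]1>>CC(=O)OC[C:6](/[CH:3]=[CH:1]/C)=[CH2:4].O=[S:2]=O`

`C[C@@H:1]1[CH:3]=[C:6](F)[CH2:4][S:2]1(=O)=O>>C/[CH:1]=[CH:3]/[C:6](F)=[CH2:4].O=[S:2]=O`

As drawn, from left to right, either reaction is a cheletropic loss of sulfur dioxide from a 3-sulfolene to a diene.

The single change between the two structures is the group on C6: the acetoxymethyl member has an acetoxymethyl group there, joined through its methylene carbon, and the fluoro member has a fluorine atom bonded straight to C6. Each reactant is a five-membered ring with one sulfur atom and one carbon-carbon double bond. Ring connectivity, worth writing out: S2 to C1, C1 to C3, C3 to C6, C6 to C4, C4 back to S2. C3 and C6 share the ring double bond. S2 carries two oxygen atoms, C1 a methyl group, and C4 is a methylene carbon. In both members C1-S2 and C4-S2 break, and no bond forms between atoms that stand apart in the reactant. C3-C6 drops to a single bond, while C1-C3 and C6-C4 each rise to a double bond. C6 holds no bond to sulfur: the varied group sits next to C4, one of the two carbons that lose sulfur, on an atom shared by C3-C6 and C6-C4. Products: sulfur dioxide, with S2 and its two oxygen atoms, and an open-chain diene that keeps the varied group on C6 and the methyl group on C1.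

Two barriers that lie 1.0 kcal/mol or less apart count as too close to call; a barrier means, for both members, the height above the reactant at its lowest located minimum; no structure is optimised anew for either level: the geometries are those of B3LYP-D3(BJ)/def2-SVP; the barriers are told in electronic energy, in the gas phase. At B3LYP-D3(BJ)/def2-SVP the calculation gives 16.2 kcal/mol for the acetoxymethyl member and 18.2 kcal/mol for the fluoro member: the acetoxymethyl member has the lower one, by 2.0 kcal/mol. At ωB97M-V/def2-TZVP the barrier is 30.7 kcal/mol for the acetoxymethyl member and 31.2 kcal/mol for the fluoro member; with 0.5 kcal/mol between the two, the barriers are too close to call. From B3LYP-D3(BJ)/def2-SVP to ωB97M-V/def2-TZVP the acetoxymethyl member's barrier moves by +14.5 kcal/mol and the fluoro member's by +13.0 kcal/mol; taken as the fluoro member's barrier less the acetoxymethyl member's, the gap is +2.0 kcal/mol at B3LYP-D3(BJ)/def2-SVP and +0.5 kcal/mol at ωB97M-V/def2-TZVP, a move of 1.5 kcal/mol. Taking the counted pairs of the class together, 397 pairs of 293 reactions, a gap moves by 0.6 kcal/mol in the median where a barrier moves by 13.9 kcal/mol (sizes alone), and by 1.1 kcal/mol or less in eight pairs of ten; counted over the 225 pairs whose gap is called at B3LYP-D3(BJ)/def2-SVP: the same order at ωB97M-V/def2-TZVP in 188, the other order in none, too close to call in 37; this pair is among those counted. If a further pair of this class is in question, what the gap is at B3LYP-D3(BJ)/def2-SVP serves as the estimate at ωB97M-V/def2-TZVP, and 1.1 kcal/mol is what eight of ten keep within; a single barrier is another matter: its median move, 13.9 kcal/mol, is at least twice the gap's, 0.6 kcal/mol; the 1.1 kcal/mol comes from the spread of the gaps' moves and holds nothing of the error of either level. This pair's own move of the gap, 1.5 kcal/mol, lies beyond the 1.1 kcal/mol of eight in ten; the acetoxymethyl member has the lower barrier at B3LYP-D3(BJ)/def2-SVP; at ωB97M-V/def2-TZVP the two are too close to call.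

How often such an estimate holds was counted on some computed cases of the class; for further cases it may hold less often.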